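Groups at the reacting atoms, straight from the drawing: the left-hand molecule, `O=[C:4]=[CH2:1]`, has two hydrogens on its methylene end C1 and no other group, while the right-hand one, `CCC=[C:2]=[O:3]`, has an ethyl group on the carbon next to C2. On the far side of the arrow stands `CC/C=[C:2]1/[CH2:1][C:4](=O)[O:3]1`. As drawn, from left to right, this step is a [2+2] cycloaddition of two ketenes to a 4-alkylidene beta-lactone (the diketene type).

In the unsubstituted ketene, C4 is the central carbon. It holds a double bond to C1 and a double bond to an oxygen that carries no label, and it bears no hydrogen. In the ethyl ketene, C2 is the central carbon. It holds a double bond to O3 and a double bond to an unlabelled carbon, and it bears no hydrogen either. That unlabelled carbon carries one hydrogen and the ethyl group. O3 is a terminal oxygen with no substituent. Neither reactant contains a ring.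

The labels mark four atoms: C1 and C4 from one molecule, C2 and O3 from the other. Two bonds form, and each joins the two molecules: C1-C2 is a new carbon-carbon bond and C4-O3 a new carbon-oxygen bond. C1-C4 drops to a single bond. C2-O3 drops to a single bond. What is new in the product is a four-membered ring of C1, C2, O3 and C4. In it, C1 is a ring methylene, O3 a ring oxygen, C4 a ring carbonyl carbon that keeps its unlabelled oxygen, and C2 a ring carbon with an exocyclic double bond to the carbon bearing the ethyl group.

Gas phase, electronic energies, barriers from the separated molecules; the geometries come from B3LYP-D3(BJ)/def2-SVP. -4.1 kcal/mol: by so much this step's barrier moves from B3LYP/def2-SVP, 24.5 kcal/mol, to B3LYP-D3(BJ)/def2-SVP, 20.4 kcal/mol. That move has a median of -6.1 kcal/mol in its class (266 steps computed alike) and runs from -7.6 kcal/mol to -4.8 kcal/mol in eight of ten: this step lies over the upper end of that span. In eight of ten or more of these steps the class's median, added to the barrier at B3LYP/def2-SVP, gave the barrier at B3LYP-D3(BJ)/def2-SVP to within 1.5 kcal/mol: on a next step of the class computed alike allow for that much. This step's own sum, 18.4 kcal/mol, misses its barrier at B3LYP-D3(BJ)/def2-SVP by 2.0 kcal/mol: more than the allowance.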